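Notes to self on the acyl shift with ring closure, `C[C:9](=O)[C@@H:4](C)/[C:2](N)=[CH:7]/O>>C[C:9](=O)[C@:2]1(N)[C@@H:7](O)[C@@H:4]1C`.

The forecaster's first thought was that this should be an acetyl migration coupled to a ring closure. What the drawings show: in `C[C:9](=O)[C@@H:4](C)/[C:2](N)=[CH:7]/O` the acetyl carbon C9 is bonded to C4, C4 is bonded to C2, and C2 is doubly bonded to C7. C2 carries the amino group and C7 the hydroxyl group. In `C[C:9](=O)[C@@:2]1(N)[C@@H:4](C)[C@@H:7]1O` the carbons C2, C4 and C7 make a three-membered ring, and the acetyl group sits on C2. So C4-C9 breaks, C9-C2 forms, C4-C7 forms, and C2-C7 drops to a single bond.

The forecaster pictured a bridged arrangement, with C9 expected roughly midway between C4 and C2. It reasoned that the amino and hydroxyl groups should make the double bond able to donate into the migrating carbonyl carbon, and that the carbonyl should be able to take up some negative charge in the bridged state. The forecaster judged this help to be limited. It expected the product to be the upper side in energy, since the nitrogen and oxygen lone pairs would no longer conjugate with a double bond. It also thought that a reorganisation of this kind with no catalyst or solvent to stabilise charge separation should be costly, and from that it guessed its barrier. For the geometry, the forecaster reasoned that a bridging carbon would have both of its partial bonds stretched, and that the breaking one should be somewhat more stretched than the forming one. The forecaster concluded that the transition state should be central.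

Now the calculation, geometry to start with. The reacting atoms form a ring of four atoms at the saddle point, which has a single imaginary frequency of 376i cm-1. The forming acyl bond: the optimised structure has C9-C2 at 1.72 Å at the transition state, on its way to C9-C2 at 1.51 Å at the product end of the path. The blind forecast of 2.00 Å for C9-C2 at the transition state was 0.28 Å too long. The bond that has to go: the path starts with C4-C9 at 1.54 Å at the reactant end of the path, and the saddle point shows C4-C9 at 1.52 Å at the transition state. On that length, the forecast of 2.10 Å for C4-C9 was 0.58 Å too long. The ring-closing contact comes out as C4-C7 at 2.19 Å, against C4-C7 at 1.50 Å at the product end of the path.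

What moves in the imaginary mode? C9-C2 makes up 47% of the stretching of the three forming and breaking bonds in the imaginary mode, and C4-C7 makes up 46% of the stretching of the three forming and breaking bonds in the imaginary mode. By contrast C4-C9 makes up 7% of the stretching of the three forming and breaking bonds in the imaginary mode.

Next question: how much does it cost? Convention for my energies: what follows is electronic energy at ωB97M-V/def2-TZVP on geometries from B3LYP-D3(BJ)/def2-SVP in the gas phase wherever nothing else is named, with each barrier counted from the minimum at the reactant end of the path. The product side gives a reaction energy of 15.7 kcal/mol in electronic energy between the minima at the two ends of the path at ωB97M-V/def2-TZVP//B3LYP-D3(BJ)/def2-SVP in the gas phase. The climb comes out as a barrier of 68.1 kcal/mol in electronic energy above the minimum at the reactant end of the path at ωB97M-V/def2-TZVP//B3LYP-D3(BJ)/def2-SVP in the gas phase. The blind forecast of 52.0 kcal/mol for the barrier in electronic energy above the minimum at the reactant end of the path at ωB97M-V/def2-TZVP//B3LYP-D3(BJ)/def2-SVP in the gas phase was 16.1 kcal/mol too low.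

Then how far each bond has come. A note on definitions: charges are IAO charges and bond orders are Wiberg bond orders in the IAO basis, at B3LYP-D3(BJ)/def2-SVP. For the acyl transfer, C9-C2 stands at 63% of its change in bond order at the transition state, and for the ring closure C4-C7 stands at 38% of its change in bond order. For the old acyl bond, C4-C9 stands at 0% of its change in bond order, which goes with a C4-C9 bond order of 0.94. The former double bond shows a C2-C7 bond order of 1.34. As for sequence, along the path C9-C2 changes before C4-C9, and along the path C4-C7 changes before C4-C9. The path runs in one stage, with a synchronicity of 0.50 at the transition state. Charges on the migrating carbon, for reference: a charge of 0.39 e on C9 at the reactant end of the path, then a charge of 0.31 e on C9 at the transition state. Averaging the bonds, on average the three forming and breaking bonds stand at 34% of their change in bond order. Where that puts the saddle point along the path: the blind forecast that the transition state would be central does not hold: this is an early transition state.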